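`C[CH2:3]\[CH:1]=[CH:2]/[CH:7]=[CH:4]\[CH:9]=[CH:5]\C(F)(F)F`

A methyl group sits on C3, and C3 also carries H3. A trifluoromethyl group sits on C5, at the other end of the chain. I write the step down: `C[CH2:3]\[CH:1]=[CH:2]/[CH:7]=[CH:4]\[CH:9]=[CH:5]\C(F)(F)F>>C\[CH:3]=[CH:1]/[CH:2]=[CH:7]\[CH:4]=[CH:9]/[CH2:5]C(F)(F)F`. Between C3 and C5 run C1, C2, C7, C4 and C9. H3-C3 breaks. H3-C5 forms. C3-C1, C2-C7 and C4-C9 each rise to a double bond. C1-C2, C7-C4 and C9-C5 each drop to a single bond. As drawn, from left to right, this step is a [1,7]-sigmatropic hydrogen shift.

Now, what should this cost? The forecaster pictured the chain coiling into a helix with H3 bridging its two ends. It reasoned that the Z double bonds prepare the chain for that coil. The forecaster also argued that the long conjugated framework spreads the electronic reorganisation. It expected the trifluoromethyl group to help H3 arrive at C5. It expected the methyl group on C3 to help release H3. And the balance of the two sides? The forecaster reasoned that a trifluoromethyl group on an alkene carbon is mildly destabilising. It thought that the same group sits comfortably on a saturated carbon. It assumed that both isomers keep full conjugation and the same alkyl substitution of their double bonds. The forecaster concluded that the shift should run downhill.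

I need my terms before any energy. Unless something else is named, an energy here is an electronic energy at ωB97M-V/def2-TZVP on geometries from B3LYP-D3(BJ)/def2-SVP in the gas phase, and a barrier is counted from the reactant at its lowest located minimum. How high is the saddle point? The calculation arrives at a barrier of 26.9 kcal/mol in electronic energy above the reactant at its lowest located minimum at ωB97M-V/def2-TZVP//B3LYP-D3(BJ)/def2-SVP in the gas phase. On the height of that climb, the blind forecast of 27.0 kcal/mol for the barrier in electronic energy above the reactant at its lowest located minimum at ωB97M-V/def2-TZVP//B3LYP-D3(BJ)/def2-SVP in the gas phase was 0.1 kcal/mol too high, which counts as a hit.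

Now I walk through the kinds of energy. Zero-point energy comes in, and I have a barrier of 24.3 kcal/mol in electronic energy with zero-point energy above the reactant at its lowest located minimum at ωB97M-V/def2-TZVP//B3LYP-D3(BJ)/def2-SVP in the gas phase. The enthalpy of activation is the difference in enthalpy between the saddle point and the reactant, which adds thermal energy and the pressure-volume term to the electronic and zero-point energies. Next stands a barrier of 23.4 kcal/mol in enthalpy above the reactant at its lowest located minimum at ωB97M-V/def2-TZVP//B3LYP-D3(BJ)/def2-SVP in the gas phase. The harmonic treatment of free energy brings a barrier of 26.8 kcal/mol in free energy (harmonic, 1 atm) above the reactant at its lowest located minimum at ωB97M-V/def2-TZVP//B3LYP-D3(BJ)/def2-SVP in the gas phase. The other standard state brings a barrier of 26.8 kcal/mol in free energy (harmonic, 1 M) above the reactant at its lowest located minimum at ωB97M-V/def2-TZVP//B3LYP-D3(BJ)/def2-SVP in the gas phase. The low modes get their own treatment, and there I find a barrier of 25.8 kcal/mol in free energy (low modes after Grimme, 1 atm) above the reactant at its lowest located minimum at ωB97M-V/def2-TZVP//B3LYP-D3(BJ)/def2-SVP in the gas phase. Its partner in the other standard state is a barrier of 25.8 kcal/mol in free energy (low modes after Grimme, 1 M) above the reactant at its lowest located minimum at ωB97M-V/def2-TZVP//B3LYP-D3(BJ)/def2-SVP in the gas phase.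

I still have to ask where the count starts. The path offers a second zero, and from it the calculation yields a barrier of 19.6 kcal/mol in electronic energy above the minimum at the reactant end of the path at ωB97M-V/def2-TZVP//B3LYP-D3(BJ)/def2-SVP in the gas phase.

Where does the step lead? It ends with a reaction energy of -6.2 kcal/mol in electronic energy between the minima at the two ends of the path at ωB97M-V/def2-TZVP//B3LYP-D3(BJ)/def2-SVP in the gas phase. I set beside it a reaction energy of -4.9 kcal/mol in electronic energy between the minima at the two ends of the path at B3LYP-D3(BJ)/def2-SVP in the gas phase. I also take a reaction energy of -1.8 kcal/mol in electronic energy between the separate, relaxed molecules of the two sides at ωB97M-V/def2-TZVP//B3LYP-D3(BJ)/def2-SVP in the gas phase. The blind forecast of -3.0 kcal/mol for the reaction energy in electronic energy between the separate, relaxed molecules of the two sides at ωB97M-V/def2-TZVP//B3LYP-D3(BJ)/def2-SVP in the gas phase was 1.2 kcal/mol too low, which counts as a hit.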